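On the reactant side there are two small molecules, and the whole change is `[CH:8]#[N+:1][NH-:9].C/[CH:7]=[CH:4]\C#N>>C[C@H:7]1[CH:8]=[N:1][NH:9][C@H:4]1C#N`. Partner A is `[CH:8]#[N+:1][NH-:9]`, which bears N1, C8 and N9, and partner B is `C/[CH:7]=[CH:4]\C#N`, which bears C4 and C7. Partner A is a chain of three heavy atoms, a terminal carbon with one hydrogen, a central nitrogen drawn with a positive formal charge, and a terminal nitrogen with one hydrogen drawn with a negative formal charge. Partner B is an alkene with a methyl group on one carbon and a cyano group on the other. Two bonds form, C8-C7 and N9-C4, and the product is a ring of five atoms that keeps the methyl and cyano groups on neighbouring ring carbons. For the starting point of the computed path, at the reactant end of the path the two partners lie side by side in one complex.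

The IAO charges on the labelled atoms, at B3LYP-D3(BJ)/def2-SVP, in e, each at the reactant end of the path, at the transition state and at the product end: C8 -0.28, -0.13, -0.05; N1 0.18, 0.11, -0.16; N9 -0.38, -0.33, -0.26; C7 -0.05, -0.09, -0.11; C4 -0.21, -0.21, -0.05.

C8 is the terminal carbon of partner A, the one with a hydrogen, drawn with a triple bond to the central nitrogen; it is the atom that bonds to the methyl-bearing alkene carbon. In the calculation, among the labelled atoms C8 has become more positive by 0.15 e on the way to the transition state, more than any other. As for the timing across the five reacting atoms, most of the shift in charge on the labelled atoms comes after the transition state.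

Bond by bond, the Wiberg order (IAO basis, at B3LYP-D3(BJ)/def2-SVP) at these three places: C8-C7 0.00, 0.31, 0.99; N9-C4 0.00, 0.19, 0.97; C8-N1 2.17, 2.12, 1.85; C7-C4 1.82, 1.55, 0.96; N1-N9 1.63, 1.51, 1.10.

C8-C7 joins the carbon end of partner A to the methyl-bearing carbon of the alkene, and N9-C4 joins the nitrogen end, with its hydrogen, to the carbon that carries the cyano group. A synchronicity of 1 would mean that the bonds that form or break (C8-C7 and N9-C4) have all gone through the same share of their change in bond order at the transition state; it is 0.77, and the bonds that only change their order are not counted in it.

At the transition state the reacting atoms form a ring of five atoms, three from the chain of partner A and the two alkene carbons of partner B. Each partner has to change its shape to take its place in that ring, and to reach its shape at the transition state partner A needs 10.2 kcal/mol of electronic energy and partner B 5.3 kcal/mol at B3LYP-D3(BJ)/def2-SVP in the gas phase: the larger part of the distortion is partner A's. Between the chain of partner A and the alkene of partner B, both held in those shapes, the calculation finds an electronic interaction energy of -12.9 kcal/mol between the two distorted partners at the transition state at B3LYP-D3(BJ)/def2-SVP in the gas phase.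

For the closure of the two new bonds C8-C7 and N9-C4 in this one step, the computed result is a barrier of 6.3 kcal/mol in electronic energy above the separated molecules at ωB97M-V/def2-TZVP//B3LYP-D3(BJ)/def2-SVP in the gas phase.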